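Which bonds change between which atoms in the step `C[O:3][C@H:9]1N[CH2:8][C@:7]1(C)O>>C[O:3][C@@:7](C)(O)[C@H:9]1N[CH2:8]1`, how large is the correction to its barrier, and what margin goes with a further step of its kind? At the saddle point the reacting atoms C7, C8, C9 and O3 form a ring of four atoms, and each bond that changes lies along an edge of that ring. Sorted by what happens to the bonds, this step stands with steps that start from one molecule, from two public data sets, recomputed at one level, in which likewise a carbon-carbon bond forms, a carbon-oxygen bond forms, a carbon-carbon bond breaks and a carbon-oxygen bond breaks. Of a structure only the changing bonds, and which of them have an atom in common, decide on membership; 10 non-hydrogen atoms is the largest member's size. The reactant is an azetidine, a four-membered ring of C9, a nitrogen bearing a hydrogen, C8 and C7. C9 carries one hydrogen and the methoxy group, whose oxygen is O3. C8 is a methylene bonded to the ring nitrogen. C7 carries a methyl group and a hydroxyl group, and both C7 and C9 are stereocentres as drawn. In the four-membered ring C7-C8 breaks, and at the methoxy group C9-O3 breaks. C9-C8 forms, and C7-O3 forms. The product is an aziridine: new in it is the three-membered ring of C9, C8 and the nitrogen, with C7 outside that ring as a substituent on C9. C7 now bears the methoxy group through O3, along with its methyl and hydroxyl groups, and C9 bears the ring nitrogen, C8, C7 and one hydrogen. B3LYP-D3(BJ)/def2-SVP for energies, geometries and harmonic frequencies alike, an ideal gas at 298.15 K and 1 atm; in this class one molecule passes through the saddle point, and barriers count from the minimum at the reactant end of the path. To the electronic barrier are added the changes in zero-point energy and thermal enthalpy and the entropy term, which is minus the temperature times the change in entropy. -5.7 kcal/mol: that is the correction of this step, whose barrier is 83.8 kcal/mol in electronic energy and 78.1 kcal/mol in free energy. A lone molecule gives up neither its translation nor much of its rotation on the way up, so the entropy term stays small: -2.0 kcal/mol. Among 92 steps of this class the correction runs from -6.5 kcal/mol to -2.4 kcal/mol in four cases of five, with -4.9 kcal/mol as its median; the step told here lies inside that range. To estimate a further step of this class, take 4.9 kcal/mol off its electronic barrier and expect to be within 2.5 kcal/mol, as for at least four in five counted steps. 83.8 kcal/mol less 4.9 kcal/mol leaves 78.9 kcal/mol; computed: 78.1 kcal/mol; the gap, 0.8 kcal/mol, lies inside the margin.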